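Look first at what sits on the reacting atoms. In `CC[C:4](C)=[N+:7]=[N-:2]` the carbon C4 carries a methyl and an ethyl group and is joined to N7, which in turn is joined to the end nitrogen N2. In `[CH:3]#[C:8]CO` the carbon C3 carries only a hydrogen, while C8 carries the hydroxymethyl group. What must happen to reach `CC[C@@:4]1(C)[CH:3]=[C:8](CO)[N:2]=[N:7]1`? C4-C3 forms and N2-C8 forms, and the reacting atoms make a ring of five atoms at the transition state.

How high would you put the climb with no computer at hand? The forecaster reasoned that the two alkyl groups on C4 would make the diazo carbon more nucleophilic and so help a little. It thought that the alkyne, lacking an electron-withdrawing group, would give no help in return. The forecaster concluded that an unactivated pair of this kind should need real activation. For the reaction energy, the forecaster argued that two pi bonds would be traded for two sigma bonds in a ring costing little to close. It judged that the product, with its quaternary carbon, would be less stabilised than a pyrazole proper, yet it still expected a strong release of energy.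

Now you need a convention: barriers are counted from the separated molecules; unless something else is named they are given in electronic energy, in the gas phase, at ωB97M-V/def2-TZVP//B3LYP-D3(BJ)/def2-SVP. For this saddle point the calculation finds an 8.9 kcal/mol barrier in electronic energy above the separated molecules at ωB97M-V/def2-TZVP//B3LYP-D3(BJ)/def2-SVP in the gas phase. On the height of the climb, the blind forecast of 20.0 kcal/mol for the barrier in electronic energy above the separated molecules at ωB97M-V/def2-TZVP//B3LYP-D3(BJ)/def2-SVP in the gas phase was 11.1 kcal/mol too high. The product side comes with a reaction energy in electronic energy between the separate, relaxed molecules of the two sides at ωB97M-V/def2-TZVP//B3LYP-D3(BJ)/def2-SVP in the gas phase that comes to -62.3 kcal/mol. The blind forecast of -45.0 kcal/mol for the reaction energy in electronic energy between the separate, relaxed molecules of the two sides at ωB97M-V/def2-TZVP//B3LYP-D3(BJ)/def2-SVP in the gas phase was 17.3 kcal/mol too high.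

Is that one barrier the only number you can quote? Change the level and see: keeping the structures of the saddle point and of the minima on both sides as B3LYP-D3(BJ)/def2-SVP gave them, the barrier in electronic energy above the separated molecules in the gas phase is 5.0 kcal/mol at B3LYP-D3(BJ)/def2-SVP, 8.2 kcal/mol at M06-2X/6-311+G(d,p), 6.9 kcal/mol at M06-2X/6-31G(d), 10.4 kcal/mol at M06-2X/def2-TZVP and 8.9 kcal/mol at ωB97M-V/def2-TZVP. Set against the geometry's own level, going from B3LYP-D3(BJ)/def2-SVP to M06-2X/6-31G(d)//B3LYP-D3(BJ)/def2-SVP, in electronic energy in the gas phase, raises the barrier, counted from the separated molecules, by 1.9 kcal/mol. With the next basis, going from B3LYP-D3(BJ)/def2-SVP to M06-2X/6-311+G(d,p)//B3LYP-D3(BJ)/def2-SVP, in electronic energy in the gas phase, raises the barrier, counted from the separated molecules, by 3.2 kcal/mol. And finally, going from B3LYP-D3(BJ)/def2-SVP to M06-2X/def2-TZVP//B3LYP-D3(BJ)/def2-SVP, in electronic energy in the gas phase, raises the barrier, counted from the separated molecules, by 5.4 kcal/mol.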